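`N#CC[N:3]=[N+:9]=[N-:6].C[C:2](C)=[CH2:1]`

Five atoms carry all the change at the saddle point, and they form a ring there: C1 and C2 of the alkene, and N3, N9 and N6 of the azide. The azide is `N#CC[N:3]=[N+:9]=[N-:6]`, a chain of three nitrogens whose inner end N3 holds a methylene group with a cyano group on it. The alkene is `C[C:2](C)=[CH2:1]`, in which C1 is the bare methylene end and C2 holds two methyl groups. The product is `C[C:2]1(C)[N:6]=[N:9][N:3](CC#N)[CH2:1]1`.

Reading the drawn structures, two new bonds appear. N3-C1 forms, which ties the substituted nitrogen to the methylene end of the alkene. N6-C2 forms, which ties the outer nitrogen to the carbon with the two methyl groups. Inside the alkene, C1-C2 drops to a single bond. Inside the azide, N3-N9 drops to a single bond, while N9 and N6 are still drawn with a double bond between them in the product. No atom leaves and no bond is cut outright; two molecules become one.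

As someone who makes compounds and does not run such calculations, I want one thing from a paper: how high is the hill between these two molecules and the product? And when a paper quotes one figure for it, how does that figure depend on the method named beside it? To ask this cleanly, the convention has to be fixed: barriers are counted from the separated molecules; unless something else is named they are given in electronic energy, in the gas phase, at B3LYP-D3(BJ)/def2-SVP. The saddle point and the minima on both sides were optimised at that level, and every other level is a single point on those structures.

For the geometry's own level the result is a barrier of 13.2 kcal/mol in electronic energy above the separated molecules at B3LYP-D3(BJ)/def2-SVP in the gas phase. The step there comes with a -31.8 kcal/mol reaction energy in electronic energy between the separate, relaxed molecules of the two sides at B3LYP-D3(BJ)/def2-SVP in the gas phase.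

What remains if the dispersion term is taken away and everything else is kept? The answer is a barrier of 20.5 kcal/mol in electronic energy above the separated molecules at B3LYP/def2-SVP//B3LYP-D3(BJ)/def2-SVP in the gas phase. Seen from the other side, at B3LYP-D3(BJ)/def2-SVP, in electronic energy, the D3(BJ) dispersion term lowers the barrier, counted from the separated molecules, by 7.3 kcal/mol.

Next in line is a level that differs in both parts of its name. It yields a barrier of 18.1 kcal/mol in electronic energy above the separated molecules at M06-2X/6-311+G(d,p)//B3LYP-D3(BJ)/def2-SVP in the gas phase, beside a -36.4 kcal/mol reaction energy in electronic energy between the separate, relaxed molecules of the two sides at M06-2X/6-311+G(d,p)//B3LYP-D3(BJ)/def2-SVP in the gas phase. Against the starting value, in electronic energy in the gas phase, the change from B3LYP-D3(BJ)/def2-SVP to M06-2X/6-311+G(d,p)//B3LYP-D3(BJ)/def2-SVP raises the barrier, counted from the separated molecules, by 4.9 kcal/mol.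

The remaining level again differs in both parts of its name. Here the computed hill is a barrier of 21.6 kcal/mol in electronic energy above the separated molecules at ωB97X-D/def2-TZVP//B3LYP-D3(BJ)/def2-SVP in the gas phase, and the step has a -32.1 kcal/mol reaction energy in electronic energy between the separate, relaxed molecules of the two sides at ωB97X-D/def2-TZVP//B3LYP-D3(BJ)/def2-SVP in the gas phase. Set beside the geometry's own level, in electronic energy in the gas phase, the change from B3LYP-D3(BJ)/def2-SVP to ωB97X-D/def2-TZVP//B3LYP-D3(BJ)/def2-SVP raises the barrier, counted from the separated molecules, by 8.4 kcal/mol.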